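What does this step do to its bonds, and how high is its barrier?

Take the drawing first, with the groups on and next to the reacting atoms in view: `C=[C:6]=[CH:1][CH:2](C=O)[OH:4]>>C=[C:6]([OH:4])/[CH:1]=[CH:2]/C=O`. In this step, as in every member of its class, a carbon-oxygen bond forms, a carbon-oxygen bond breaks, a carbon-carbon single bond becomes a double bond and a carbon-carbon double bond becomes a single bond; the members are steps that start from one molecule, all from two public data sets and recomputed here. For the class it counts which bonds change and which of them share an atom, nothing else in the molecule; no member has more than 10 non-hydrogen atoms.

Read the reactant along its chain of five carbons. A methylene end is doubly bonded to C6, and C6 is doubly bonded to C1. C6 is the carbon shared by these two adjacent double bonds, and it bears no hydrogen. C1 bears one hydrogen and is singly bonded to C2. C2 is a saturated carbon with four single bonds: to C1, to one hydrogen, to the oxygen O4 of a hydroxyl group, and to the carbon of a formyl group, which ends the chain. In the reactant O4 is joined to C6 through C2 and C1.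

C6-O4 forms as a new bond and C2-O4 breaks. C6-C1 drops to a single bond and C1-C2 rises to a double bond. At the saddle point the reacting atoms C6, C1, C2 and O4 form a ring of four atoms. In the product C6 bears the hydroxyl group and C2 is a doubly bonded carbon bearing the formyl group; the new double bond is drawn trans, with C6 and the formyl group on opposite sides.

In this class one molecule passes through the saddle point; its barriers here are measured from the minimum at the reactant end of the path, at B3LYP-D3(BJ)/def2-SVP, on that level's own geometries and harmonic frequencies, the gas ideal at 1 atm, 298.15 K. To reach a free energy of activation the electronic barrier is corrected for zero-point energy, for thermal enthalpy and, through minus the temperature times its change, for entropy. This step's barrier: 62.4 kcal/mol in electronic energy, 61.7 kcal/mol in free energy; the correction is -0.7 kcal/mol. 284 of this class's steps give a median correction of -2.2 kcal/mol; their middle four fifths span -3.3 kcal/mol to -0.7 kcal/mol; the step told here lies at the upper end of that range. Taking 2.2 kcal/mol off the electronic barrier of each of these steps gave the one in free energy to within 1.5 kcal/mol in at least four cases in five: the margin to keep. Applied here the rule yields 60.2 kcal/mol, the calculation 61.7 kcal/mol; that leaves 1.5 kcal/mol, which is inside the margin.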